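A: Take the step as drawn: `c1c(ccc(CS(=O)(=O)/C=C/c2c(OC)cc([c:9]c2OC)OC[CH:3]=[CH2:6])c1)OC>>c1(c(/C=C/S(=O)(=O)Cc2ccc(OC)cc2)c(OC)cc2OC[C@H:3]([CH2:6])[c:9]12)OC`. C9 is a ring carbon with an open valence, and its two ring neighbours carry the allyloxy oxygen and a methoxy group. Beyond the methoxy-bearing carbon, the next ring carbon holds the vinyl sulfone chain.

B: And the alkene partner?

A: C3 is the inner alkene carbon of that allyl group, with one hydrogen, and it is bonded to the methylene carbon on the oxygen. C6 is the terminal methylene carbon. In kind, the step is an attack of an aryl radical on an allyl group that closes a five-membered ring.

B: Which alkene carbon does C9 bond to?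

A: C3, in the drawn product. C3-C9 forms, and C6-C3 turns into a single bond. The open valence sits on C6 in the product.

B: What does the transition state look like? How long is the forming bond there, and how long in the product?

A: The computed structure has C3-C9 at 2.26 Å at the saddle, and the product has C3-C9 of length 1.52 Å at the product end of the path.

B: And the alkene bond, set side by side in all three pictures?

A: Here we have C6-C3 at 1.32 Å in the path's first minimum, C6-C3 measuring 1.35 Å at the saddle point and C6-C3 measuring 1.48 Å in the path's last minimum.

B: Now the energies. What are they based on?

A: For these, gas-phase electronic energy is meant, counted from the reactant-side minimum. Both geometries and energies rest on OrbMol v2, which is a neural network potential.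

B: How high is the barrier?

A: The step has a barrier of 3.3 kcal/mol. The path began from one starting conformer.

B: And where does the step finish?

A: The computation finds a reaction energy of -30.8 kcal/mol, from the first minimum to the last. The potential aims to copy ωB97M-V in def2-TZVPD.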